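`CC(C)(C)[C@@H:9]1[C:8](=O)[CH:3]=[C:7]1Cl>>CC(C)(C)/[CH:9]=[C:7](/Cl)[CH:3]=[C:8]=O`

`O=[C:8]1[CH:3]=[C:7](Cl)[C@@H:9]1Cl>>O=[C:8]=[CH:3]/[C:7](Cl)=[CH:9]\Cl`

Each of the two reactions drawn here, read from left to right, is an electrocyclic ring opening of a cyclobutenone to a vinylketene.

What stays the same in both reactions is the frame: a four-membered carbon ring holding a ketone and one ring double bond. Reading the labels, the tert-butyl member and the chloro member are built alike. C8 is the ketone carbon, C3 carries a hydrogen, C3-C7 is the ring double bond, and C7 carries a chlorine. C9 closes the ring between C7 and C8 and keeps one hydrogen of its own. One bond breaks in both reactions, C8-C9, and that opens the ring. No two separate atoms become joined. The remaining bonds of the carbon chain reorganise: C8-C3 rises to a double bond, C7-C9 rises to a double bond, and C3-C7 drops to a single bond. The double bond from C8 to oxygen stays, so C8 ends up with two double bonds, which is the ketene unit. The one group that differs sits on C9, directly on an atom that loses a bond: a tert-butyl group in the tert-butyl member, a second chlorine in the chloro member. The products are open-chain vinylketenes, with C9 and its group at the far end of the chain from the ketene oxygen.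

The barriers are given in electronic energy, in the gas phase; which barrier is the lower is said only for gaps over 1.0 kcal/mol; both levels use one set of geometries, optimised at B3LYP-D3(BJ)/def2-SVP; the zero of both barriers is the reactant at its lowest located minimum.

The barriers at M06-2X/def2-TZVP are 30.8 kcal/mol for the tert-butyl member and 31.9 kcal/mol for the chloro member: the two lie 1.1 kcal/mol apart, and the tert-butyl member has the lower barrier.

At ωB97M-V/def2-TZVP, the tert-butyl member has a barrier of 31.6 kcal/mol and the chloro member one of 32.5 kcal/mol; at 0.9 kcal/mol apart the two are too close to call.

Going from M06-2X/def2-TZVP to ωB97M-V/def2-TZVP, the barrier of the tert-butyl member moves by +0.8 kcal/mol, that of the chloro member by +0.6 kcal/mol; the chloro member's barrier less the tert-butyl member's makes a gap of +1.1 kcal/mol before the change and of +0.9 kcal/mol after, a move of 0.2 kcal/mol.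

For the 350 pairs counted in this class, which 307 reactions make up, barriers move by 0.8 kcal/mol in the median, gaps by 0.2 kcal/mol, each taken without its sign; in eight of ten pairs the gap moves by 0.4 kcal/mol at most; where the gap is called at M06-2X/def2-TZVP, in 223 pairs, the order holds at ωB97M-V/def2-TZVP in 205, turns in none and is too close to call in 18; this pair is one of those counted.

As for a further pair of this class, the estimate of the gap at ωB97M-V/def2-TZVP is the gap at M06-2X/def2-TZVP, to within 0.4 kcal/mol in eight cases of ten; the barriers themselves move at least twice as far: 0.8 kcal/mol in the median against 0.2 kcal/mol; these numbers are on the change of level alone, not on how true either level is.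

For this pair the gap's move is 0.2 kcal/mol: within the 0.4 kcal/mol that covers eight cases of ten; the tert-butyl member has the lower barrier at M06-2X/def2-TZVP; at ωB97M-V/def2-TZVP the two are too close to call.

How often such an estimate holds was counted on some computed cases of the class; for further cases it may hold less often.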